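`Fc1ccc([C:5]([CH2:2][CH2:3][CH:6]=[CH2:8])=[CH2:1])cc1`

A: Start with the ring of six reacting atoms: C1, C5, C2, C3, C6 and C8. In the reactant `Fc1ccc([C:5]([CH2:2][CH2:3][CH:6]=[CH2:8])=[CH2:1])cc1` five of the six links are already there. C1 is doubly bonded to C5, C5 carries the fluorophenyl group and is joined to the methylene C2, C2 is joined to the methylene C3, C3 to C6, and C6 is doubly bonded to the terminal C8.

B: And the sixth link is the open one, between the two terminal methylene carbons.

A: Yes. C8-C1 forms, and across the ring C3-C2 breaks. The two double bonds shift as well. C5-C1 drops to a single bond and C2-C5 rises to a double bond. On the other side C8-C6 drops to a single bond and C6-C3 rises to a double bond.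

B: Write the product out, then.

A: `Fc1ccc([C:5](=[CH2:2])[CH2:1][CH2:8][CH:6]=[CH2:3])cc1`. Strip the labels and it is `C=CCCC(=C)c1ccc(F)cc1`, the same molecule as the reactant; the carbon atoms have exchanged their roles.

B: What shape does the six-atom ring take at the saddle point?

A: Boat, in the structure that the calculation located.

B: Then my questions. Where on the path does the transition state lie? How high is the climb? And does the path pause anywhere between the two ends?

A: On the pause, the path has a single stage. Two conventions come next. By bond order is meant the Wiberg bond order in the IAO basis. As for the rest, energies are given in electronic energy at B3LYP-D3(BJ)/def2-SVP in the gas phase, unless something else is named, and a barrier is counted from the minimum at the reactant end of the path.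

B: Good. Walk me along from the reactant end. I want to see the gap between C8 and C1 and the state of the link between the two methylene carbons.

A: Near the start, at 4% of the stretch of the path in which the bonds change the electronic energy at B3LYP-D3(BJ)/def2-SVP in the gas phase is 17.5 kcal/mol above the minimum at the reactant end of the path, with C8-C1 at 2.60 Å (bond order 0.05), C3-C2 at 1.66 Å (0.91).

B: Now move on to the top. What do the same two distances look like there, and what does it cost?

A: In the computed profile at 50% of that stretch the energy is 37.7 kcal/mol, with C8-C1 at 2.17 Å (bond order 0.43), C3-C2 at 2.16 Å (0.44).

B: Is that point the saddle point itself?

A: It is: the transition state lies at 50% of the stretch of the path in which the bonds change. Also, judged by how far the bond changes have come, the transition state is central.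

B: And where does each of the two sigma bonds pass its own midpoint?

A: For the breaking bond, C3-C2 is half changed at 46% of the stretch of the path in which the bonds change. For the forming bond, C8-C1 is half changed at 54% of that stretch.

B: I will leave those two figures as they stand. State the barrier on its own.

A: The path itself has a barrier in electronic energy above the minimum at the reactant end of the path at B3LYP-D3(BJ)/def2-SVP in the gas phase that comes to 37.7 kcal/mol.

B: Is there a second opinion on the same geometries?

A: A single-point evaluation yields a barrier in electronic energy above the minimum at the reactant end of the path at ωB97M-V/def2-TZVP//B3LYP-D3(BJ)/def2-SVP in the gas phase that comes to 44.1 kcal/mol.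

B: Finish the walk. On the product side the roles of the two bonds are exchanged, so look at C8-C1 as the closed link and at C3-C2 as the gap.

A: Close to the product end, at 95% of the stretch of the path in which the bonds change the electronic energy at B3LYP-D3(BJ)/def2-SVP in the gas phase is 17.4 kcal/mol above the minimum at the reactant end of the path, with C8-C1 at 1.66 Å (bond order 0.91), C3-C2 at 2.58 Å (0.05).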